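`COc1ccc([C-:7]([CH:9]=[CH2:3])[N+:1](C)=[CH2:5])cc1`

On C7 of the reactant sit a phenyl ring, which bears a methoxy group para to C7, a vinyl group and the nitrogen N1, as the reaction drawn here sets out: `COc1ccc([C-:7]([CH:9]=[CH2:3])[N+:1](C)=[CH2:5])cc1>>COc1ccc([C:7]2=[CH:9][CH2:3][CH2:5][N:1]2C)cc1`. As drawn, from left to right, this step is a 1,5-electrocyclisation of a C-vinyl azomethine ylide.

The reactant as drawn carries a formal negative charge on C7 and a formal positive charge on N1, so the molecule is neutral overall. N1 bears a methyl group and is doubly bonded to C5, a methylene end with two hydrogens. C7 is bonded to C9, which bears one hydrogen and is doubly bonded to C3, the other methylene end. The reacting atoms therefore form a chain that runs C5, N1, C7, C9, C3, with a methylene group at each end. Besides hydrogen, this chain carries two substituents: the methyl group on N1 and the substituted phenyl ring on C7. The vinyl carbons C9 and C3 and the methylene carbon C5 bear hydrogen alone.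

The change can be read from the two drawings. The two methylene ends meet: C5-C3 forms, and it is the one new bond of the step. N1-C5 drops to a single bond. C9-C3 drops to a single bond. C7-C9 rises to a double bond. Those three bonds change order while their atoms stay connected, so the reactant and the product are isomers. The product is a five-membered ring of one nitrogen and four carbons, and it carries no formal charge. Its double bond lies between C7 and C9, and C7 is bonded to N1, so the product is a cyclic enamine. The substituted phenyl ring remains on C7 and the methyl group remains on N1. C9 keeps its one hydrogen, while C3 and C5 become two neighbouring methylene groups of the ring.

At B3LYP-D3(BJ)/def2-SVP in the gas phase: electronic energies, counted from the minimum at the reactant end of the path; a bond's progress is the share made of its change in Wiberg bond order between the path's two ends. 7.9 kcal/mol is the barrier, -41.5 kcal/mol the reaction energy. At the saddle point C5-C3 measures 2.45 Å (bond order 0.42). At the saddle point the forming bond has come 31% of its way; its class, 95 steps computed alike, has a median of 31%, with eight of ten from 30% to 33%: this step lies at that median. Halved at the median of their reaction energies, -40.9 kcal/mol, these steps show a median of 31% at the saddle points of the more downhill half and of 32% in the other half: within a point of each other: in this class the two halves do not part; this step is of the more downhill half. Beside two other classes computed alike, from the most downhill on, each with its median reaction energy and the median of how far the bonds have come at its saddle points: this step's own class, 95 steps: -40.9 kcal/mol, 31%; 450 steps of the kind a 1,3-dipolar cycloaddition of a sulfine (a thiocarbonyl oxide) to an alkene: -32.0 kcal/mol, 37%; 36 steps of the kind a [2+2] cycloreversion of a beta-lactam to an alkene and an isocyanate: +13.8 kcal/mol, 66%. A next step of this step's class has 2 points to allow for around the class's median: eight of ten or more of its steps keep within that. At the more reliable ωB97M-V/def2-TZVP the median reaction energy for the 1,3-dipolar cycloaddition of a sulfine to an alkene would be about -28 kcal/mol in place of -32.0 kcal/mol.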